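`CCC/[CH:8]=[CH:4]\[O:9][CH2:3][CH:2]=[CH2:5]`

Notes to self on what gets quoted as the barrier for this step. Bonds to track: C8-C5 forms and O9-C3 breaks. Around them the drawn structures shift their double bonds: C4-O9 rises to a double bond, C3-C2 rises to a double bond, C8-C4 drops to a single bond, C2-C5 drops to a single bond. The reactant is `CCC/[CH:8]=[CH:4]\[O:9][CH2:3][CH:2]=[CH2:5]` and the product is `CCC[C@@H:8]([CH2:5][CH:2]=[CH2:3])[CH:4]=[O:9]`, so an allyl enol ether turns into an aldehyde that carries the allyl group on C8. At the transition state the reacting atoms form a ring of six atoms, in the boat shape.

Questions to keep open. How high is the saddle point? How does that number move with the kind of energy quoted, with the level applied to the same geometries, and with a continuum solvent?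

Convention to fix before any energy: barriers are counted from the reactant at its lowest located minimum; unless something else is named they are given in electronic energy, in the gas phase, at ωB97M-V/def2-TZVP//B3LYP-D3(BJ)/def2-SVP. In that convention the calculation finds a 36.5 kcal/mol barrier in electronic energy above the reactant at its lowest located minimum at ωB97M-V/def2-TZVP//B3LYP-D3(BJ)/def2-SVP in the gas phase.

Now the kinds of energy, one at a time. Zero-point energy is the vibrational energy that a molecule keeps even in its lowest vibrational state. With it included, the step has a 35.2 kcal/mol barrier in electronic energy with zero-point energy above the reactant at its lowest located minimum at ωB97M-V/def2-TZVP//B3LYP-D3(BJ)/def2-SVP in the gas phase. The thermal terms come next and give a 34.8 kcal/mol barrier in enthalpy above the reactant at its lowest located minimum at ωB97M-V/def2-TZVP//B3LYP-D3(BJ)/def2-SVP in the gas phase. The harmonic treatment then yields a 37.2 kcal/mol barrier in free energy (harmonic, 1 atm) above the reactant at its lowest located minimum at ωB97M-V/def2-TZVP//B3LYP-D3(BJ)/def2-SVP in the gas phase. For the corrections themselves, going from electronic energy to electronic energy with zero-point energy at B3LYP-D3(BJ)/def2-SVP in the gas phase lowers the barrier, counted from the reactant at its lowest located minimum, by 1.3 kcal/mol, and going from electronic energy to enthalpy at B3LYP-D3(BJ)/def2-SVP in the gas phase lowers the barrier, counted from the reactant at its lowest located minimum, by 1.7 kcal/mol. Likewise, going from electronic energy to free energy (harmonic, 1 atm) at B3LYP-D3(BJ)/def2-SVP in the gas phase moves the barrier, counted from the reactant at its lowest located minimum, by 0.7 kcal/mol, which counts as about the same. With the other handling of the low modes, going from electronic energy to free energy (low modes after Grimme, 1 atm) at B3LYP-D3(BJ)/def2-SVP in the gas phase moves the barrier, counted from the reactant at its lowest located minimum, by 0.3 kcal/mol, which counts as about the same.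

Next, the level of theory on fixed structures: keeping the structures of the saddle point and of the minima on both sides as B3LYP-D3(BJ)/def2-SVP gave them, the barrier in electronic energy above the reactant at its lowest located minimum in the gas phase is 30.5 kcal/mol at B3LYP-D3(BJ)/def2-SVP, 37.2 kcal/mol at M06-2X/6-31G(d), 37.5 kcal/mol at M06-2X/def2-TZVP, 34.1 kcal/mol at PBE0-D3(BJ)/def2-SVP and 36.5 kcal/mol at ωB97M-V/def2-TZVP. As shifts, set against B3LYP-D3(BJ)/def2-SVP, PBE0-D3(BJ)/def2-SVP//B3LYP-D3(BJ)/def2-SVP raises the barrier, counted from the reactant at its lowest located minimum, by 3.6 kcal/mol, both in electronic energy in the gas phase. Further, set against B3LYP-D3(BJ)/def2-SVP, M06-2X/6-31G(d)//B3LYP-D3(BJ)/def2-SVP raises the barrier, counted from the reactant at its lowest located minimum, by 6.8 kcal/mol, both in electronic energy in the gas phase, and set against B3LYP-D3(BJ)/def2-SVP, M06-2X/def2-TZVP//B3LYP-D3(BJ)/def2-SVP raises the barrier, counted from the reactant at its lowest located minimum, by 7.0 kcal/mol, both in electronic energy in the gas phase.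

Then the solvent models. For acetonitrile, going from the gas phase to a conductor-like polarizable continuum model of acetonitrile at B3LYP-D3(BJ)/def2-SVP, in electronic energy, lowers the barrier, counted from the reactant at its lowest located minimum, by 1.2 kcal/mol, while going from the gas phase to the SMD (solvation model based on density) continuum model of acetonitrile at B3LYP-D3(BJ)/def2-SVP, in electronic energy, moves the barrier, counted from the reactant at its lowest located minimum, by 0.7 kcal/mol, which counts as about the same. For toluene, going from the gas phase to a conductor-like polarizable continuum model of toluene at B3LYP-D3(BJ)/def2-SVP, in electronic energy, moves the barrier, counted from the reactant at its lowest located minimum, by 0.7 kcal/mol, which counts as about the same, and going from the gas phase to the SMD (solvation model based on density) continuum model of toluene at B3LYP-D3(BJ)/def2-SVP, in electronic energy, moves the barrier, counted from the reactant at its lowest located minimum, by 0.4 kcal/mol, which counts as about the same.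

The value I want to carry around, with the low modes treated and the standard state changed, is a 36.2 kcal/mol barrier in free energy (low modes after Grimme, 1 M) above the reactant at its lowest located minimum at ωB97M-V/def2-TZVP//B3LYP-D3(BJ)/def2-SVP in the gas phase.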